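Which ring of atoms holds the bond changes in `C[CH:6](C)[O:9][CH:8](O)[OH:1]>>O[CH:8]=[O:9].C[CH:6](C)[OH:1]`? In this step, as in every member of its class, a carbon-oxygen bond forms, two carbon-oxygen bonds break and a carbon-oxygen single bond becomes a double bond; the members are steps that start from one molecule, all from two public data sets and recomputed here. For the class it counts which bonds change and which of them share an atom, nothing else in the molecule; no member has more than 10 non-hydrogen atoms.

At the saddle point the reacting atoms form a ring of four: C6, O9, C8 and O1, taken in that order round the ring.

What is the reactant `C[CH:6](C)[O:9][CH:8](O)[OH:1]`? It is one open-chain molecule with a single oxygen bridge, O9, between two carbons, C6 and C8. C6 bears two methyl groups and one hydrogen. C8 bears one hydrogen and two hydroxyl groups: the one whose oxygen is O1, and an unlabelled one.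

Which bonds change between these atoms? C6-O9 breaks and C8-O1 breaks. C6-O1 forms. C8-O9 rises to a double bond.

What is new in the products? The one molecule has become two. Formic acid `[O:9]=[CH:8]O` has C8 bearing O9 as a doubly bonded oxygen, next to its hydrogen and the unlabelled hydroxyl group. Isopropanol `C[CH:6](C)[OH:1]` has O1, still with its hydrogen, as the hydroxyl group on C6.

Measured from the minimum at the reactant end of the path, the two barriers share one level, B3LYP-D3(BJ)/def2-SVP in the gas phase, which also gave geometries and harmonic frequencies; in this class one molecule passes through the saddle point. To the electronic barrier is added the change in zero-point energy, the energy that a molecule's vibrations keep even at absolute zero. This step's barrier is 64.8 kcal/mol in electronic energy and 62.1 kcal/mol with zero-point energy: a correction of -2.7 kcal/mol. In the 110 steps counted for this class the median correction is -2.7 kcal/mol, four in five from -3.4 kcal/mol to -1.6 kcal/mol; this step's correction lies inside that range. An estimate for a further step of the class: its electronic barrier with 2.7 kcal/mol taken off, give or take 1.1 kcal/mol; at least four counted steps in five bear that out. For this step the median correction gives 62.1 kcal/mol, the computed barrier 62.1 kcal/mol: a gap of 0.0 kcal/mol, inside the margin.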